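`C[S@@:9](=[O:1])[S:7][CH2:6]c1c(F)c(F)c(F)c(F)c1F`

I start with what is drawn. S9 carries a methyl group and the oxygen O1. S7 links S9 to C6. C6 carries H6 and a pentafluorophenyl ring. The whole step, with its labels, is `C[S@@:9](=[O:1])[S:7][CH2:6]c1c(F)c(F)c(F)c(F)c1F>>C[S:9][OH:1].Fc1c(F)c(F)c([CH:6]=[S:7])c(F)c1F`.

As drawn, from left to right, this step is a syn elimination of a thiosulfinate over five centres, giving a thiocarbonyl compound and a sulfenic acid.

Now I track the atoms, one bond at a time. H6-O1 forms. H6-C6 breaks. S7-S9 breaks. That makes three drawn bonds that form or break: one forms and two break. C6-S7 rises to a double bond. S9-O1 drops to a single bond. The reacting atoms O1, S9, S7, C6 and H6 form a ring of five atoms at the transition state. I commit to that map and move on.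

What should the climb cost? The forecaster reasoned that the S7-S9 bond is weak and should give way easily. The forecaster expected the ring on C6 to make H6 acidic. It reasoned that this would help the transfer of H6 to O1. It thought that the new carbon-sulfur pi bond would be weak. The forecaster argued that the strong H6-C6 bond would have to go entirely. It concluded that bond reorganisation in the five-membered ring would set the barrier.

What about the far end? The forecaster expected the thiocarbonyl product to gain conjugation from the ring. It reasoned that one strong and one weak bond would be lost. It reasoned that one ordinary and one weak bond would be made. The forecaster expected the products to lie above the reactant.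

I turn to the calculation, and I fix the convention before any energy. Energies are given in electronic energy at ωB97M-V/def2-TZVP//B3LYP-D3(BJ)/def2-SVP in the gas phase, unless something else is named, and a barrier is counted from the reactant at its lowest located minimum.

The height of the saddle point comes next. The calculation finds a barrier in electronic energy above the reactant at its lowest located minimum at ωB97M-V/def2-TZVP//B3LYP-D3(BJ)/def2-SVP in the gas phase that comes to 26.2 kcal/mol. The blind forecast of 26.0 kcal/mol for the barrier in electronic energy above the reactant at its lowest located minimum at ωB97M-V/def2-TZVP//B3LYP-D3(BJ)/def2-SVP in the gas phase lies 0.2 kcal/mol under the calculated value and counts as a hit.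

I keep the geometries and vary only the level. The barrier in electronic energy above the reactant at its lowest located minimum in the gas phase, always with the saddle point and the minima on both sides as optimised at B3LYP-D3(BJ)/def2-SVP, comes to 15.3 kcal/mol at B3LYP-D3(BJ)/def2-SVP, 19.9 kcal/mol at B3LYP-D3(BJ)/6-31G(d), 23.8 kcal/mol at M06-2X/def2-TZVP, 22.8 kcal/mol at PBE0-D3(BJ)/def2-TZVP and 26.2 kcal/mol at ωB97M-V/def2-TZVP.

I set each single-point level against the level of the geometry, one at a time. Going from B3LYP-D3(BJ)/def2-SVP to B3LYP-D3(BJ)/6-31G(d)//B3LYP-D3(BJ)/def2-SVP, in electronic energy in the gas phase, raises the barrier, counted from the reactant at its lowest located minimum, by 4.6 kcal/mol. Next, going from B3LYP-D3(BJ)/def2-SVP to M06-2X/def2-TZVP//B3LYP-D3(BJ)/def2-SVP, in electronic energy in the gas phase, raises the barrier, counted from the reactant at its lowest located minimum, by 8.5 kcal/mol. Then, going from B3LYP-D3(BJ)/def2-SVP to PBE0-D3(BJ)/def2-TZVP//B3LYP-D3(BJ)/def2-SVP, in electronic energy in the gas phase, raises the barrier, counted from the reactant at its lowest located minimum, by 7.5 kcal/mol.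

Where does the step lead? The step ends with a reaction energy in electronic energy between the minima at the two ends of the path at ωB97M-V/def2-TZVP//B3LYP-D3(BJ)/def2-SVP in the gas phase that comes to 18.5 kcal/mol. I also note a reaction energy in electronic energy between the minima at the two ends of the path at B3LYP-D3(BJ)/def2-SVP in the gas phase that comes to 6.7 kcal/mol. The calculation also has a reaction energy in electronic energy between the separate, relaxed molecules of the two sides at ωB97M-V/def2-TZVP//B3LYP-D3(BJ)/def2-SVP in the gas phase that comes to 23.5 kcal/mol. The blind forecast of 8.0 kcal/mol for the reaction energy in electronic energy between the separate, relaxed molecules of the two sides at ωB97M-V/def2-TZVP//B3LYP-D3(BJ)/def2-SVP in the gas phase lies 15.5 kcal/mol under the calculated value.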